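Three bonds are at stake in `c1(-n2c(c([CH:7]=[O:2])c(C)n2)Oc2ccc(OC)cc2)ccccc1.C1CC[C@H]([N:8]1/[CH:9]=[CH:1]/C)C([OH:5])=O>>O(c1n(-c2ccccc2)nc(c1[C@H:7]([C@H:1](C)/[CH:9]=[N+:8]1\CCC[C@H]1C(=O)[O-:5])[OH:2])C)c1ccc(cc1)OC`: C7-C1 and O2-H5 form, H5-O5 breaks. The drawing shows an addition of a proline enamine to an aldehyde. In the substrate, C7 carries a double bond to O2. In the propanal proline enamine, C1 carries the methyl group and a double bond to C9, C9 is bonded to N8, and H5 is bonded to O5 of the carboxylic acid group. Between the two sides, C7-O2 becomes single, C9-C1 drops to a single bond and N8-C9 becomes a double bond. The product is drawn with a positive charge on N8, a negative charge on O5 and the former H5 on O2. How high is the saddle point between these two pictures? In which kind of energy, and counted from where? The zero is the isolated molecules, with gas-phase electronic energy, unless said otherwise. The neural network potential OrbMol v2 yielded structures and energies. The calculation gives the step a 4.6 kcal/mol barrier, in electronic energy, above the separate molecules. The bare electronic energy is one way of stating that height. Free energy is another, here with low modes after Grimme. In that treatment each vibration's entropy lies between that of a harmonic oscillator and that of a free rotor, the softer the vibration the closer to the rotor, while zero-point energy and enthalpy stay harmonic. Free energy (1 atm, 298 K, Grimme's treatment of low modes) instead of electronic energy raises the barrier from the separate molecules by 16.7 kcal/mol. That leaves the step with a 21.3 kcal/mol barrier, in free energy, above the separate molecules. From where is the barrier counted? For two partners, the molecules apart and the pair they form offer two zeros. From the partners' complex the electronic barrier is 15.0 kcal/mol higher than from the separated molecules. Electronic energy on the second zero comes to a 19.6 kcal/mol barrier, in electronic energy, above the complex of both partners. Free energy on that zero comes to a 20.8 kcal/mol barrier, in free energy, above the two partners' complex. Where does the step lead? This step has a reaction energy of 4.0 kcal/mol, in electronic energy, from one end of the path to the other (a count that starts at the reactant complex). A single starting conformer underlies the barrier. The potential stands in for ωB97M-V in def2-TZVPD. The energy of the saddle point was lowered by three tenths of a kcal/mol, to match DFT on related steps.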